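In `CO[C:7]([CH2:9][C@@H:4](c1ccccc1)[CH:8]=[CH2:6])=[CH2:2]>>CO[C:7](=[CH2:9])[CH2:2][CH2:6]/[CH:8]=[CH:4]/c1ccccc1`, C6-C2 forms and C4-C9 breaks. I check the ends of the new bond. C6 is the methylene end of the alkene on C8. C2 is the methylene end of the alkene on C7, and C7 also carries the methoxy group. The bond to break joins C4, which carries the phenyl ring, to the methylene carbon C9. Now I go through the double bonds. C8-C4 rises to a double bond. C9-C7 rises to a double bond. C6-C8 drops to a single bond. C7-C2 drops to a single bond. The methoxy group stays on C7, and the phenyl ring stays on C4, which is a stereocentre as drawn in the reactant and an alkene carbon as drawn in the product.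

As drawn, from left to right, this step is a Cope rearrangement.

The saddle point and the minima on both sides were optimised at B3LYP-D3(BJ)/def2-SVP. At the saddle point the reacting atoms form a ring of six atoms, a boat. Every other level here is a single point on those structures. I have three questions. How high is the barrier at the level that found the structures? What do the two single points give for it? And how far does each of them stand from that first barrier?

What follows is electronic energy at B3LYP-D3(BJ)/def2-SVP in the gas phase wherever nothing else is named, with each barrier counted from the reactant at its lowest located minimum. The calculation gives a barrier in electronic energy above the reactant at its lowest located minimum at B3LYP-D3(BJ)/def2-SVP in the gas phase that comes to 36.5 kcal/mol. The first single point brings a barrier in electronic energy above the reactant at its lowest located minimum at B3LYP-D3(BJ)/6-31G(d)//B3LYP-D3(BJ)/def2-SVP in the gas phase that comes to 35.9 kcal/mol. The second single point brings a barrier in electronic energy above the reactant at its lowest located minimum at M06-2X/6-31G(d)//B3LYP-D3(BJ)/def2-SVP in the gas phase that comes to 43.0 kcal/mol.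

Now I turn to the two sides of the step, the reactant and the product. I write down a reaction energy in electronic energy between the separate, relaxed molecules of the two sides at B3LYP-D3(BJ)/def2-SVP in the gas phase that comes to -4.3 kcal/mol. The first single point has a reaction energy in electronic energy between the separate, relaxed molecules of the two sides at B3LYP-D3(BJ)/6-31G(d)//B3LYP-D3(BJ)/def2-SVP in the gas phase that comes to -4.6 kcal/mol. The second single point has a reaction energy in electronic energy between the separate, relaxed molecules of the two sides at M06-2X/6-31G(d)//B3LYP-D3(BJ)/def2-SVP in the gas phase that comes to -3.4 kcal/mol.

Back to the barrier, and to my last question, taken in the same order.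

In electronic energy in the gas phase, the change from B3LYP-D3(BJ)/def2-SVP to B3LYP-D3(BJ)/6-31G(d)//B3LYP-D3(BJ)/def2-SVP moves the barrier, counted from the reactant at its lowest located minimum, by 0.6 kcal/mol, which counts as about the same.

In electronic energy in the gas phase, the change from B3LYP-D3(BJ)/def2-SVP to M06-2X/6-31G(d)//B3LYP-D3(BJ)/def2-SVP raises the barrier, counted from the reactant at its lowest located minimum, by 6.5 kcal/mol.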